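`N#CC[N:4]=[N+:3]=[N-:7].COC(=O)[C:6]#[C:8]C(F)(F)F`

A cyanomethyl group on N4 of the azide and, on the alkyne, a methyl ester group at C6 and a trifluoromethyl group at C8 are the substituents at the reacting atoms in `N#CC[N:4]=[N+:3]=[N-:7].COC(=O)[C:6]#[C:8]C(F)(F)F>>COC(=O)[c:6]1[n:7][n:3][n:4](CC#N)[c:8]1C(F)(F)F`. As drawn, from left to right, this step is a 1,3-dipolar cycloaddition of an azide to an alkyne. The azide is a chain of three nitrogen atoms: N4 carries the methylene carbon of the cyanomethyl group, the middle atom N3 bears a formal positive charge, and the terminal atom N7 bears a formal negative charge. The methylene carbon links N4 to the cyano group. The alkyne has no hydrogen on either end of its triple bond: C6 is bonded to the carbonyl carbon of the ester group, and C8 to the carbon that carries three fluorine atoms. Two bonds form: N4-C8 joins the substituted end of the azide to the carbon with the trifluoromethyl group, and N7-C6 joins the terminal nitrogen to the carbon with the ester group. The product is a triazole, a five-membered ring of three adjacent nitrogen atoms and two adjacent carbon atoms, drawn without formal charges. N3-N7 is drawn double in the azide and C8-C6 triple in the alkyne, and in the product each is a ring bond. On that ring the trifluoromethyl group on C8 stands next to the cyanomethyl group on N4, and the ester group on C6 has N7 as its ring neighbour. Every barrier is taken from the separated molecules; a solvent model enters by single points alone, on the geometries optimised in the gas phase; barriers are told in electronic energy, at B3LYP-D3(BJ)/def2-SVP. This step's barrier stands at 8.0 kcal/mol in the gas phase and at 9.4 kcal/mol in a conductor-like polarizable continuum model of acetonitrile, a shift of +1.4 kcal/mol with the change of medium. Among the steps counted for the class, 486 in all, this change of medium moves the barrier by +2.0 kcal/mol in the median; +1.0 kcal/mol to +3.1 kcal/mol covers eight of ten steps; this step is one of the counted; it lies within that span. For a further step that belongs to this class, add 2.0 kcal/mol to its barrier in the gas phase to estimate the one in the conductor-like model of acetonitrile; the margin on that is 1.1 kcal/mol, the span's greatest distance from the median; the margin is on the shift alone, not on how true the continuum model is; the margin of this class is larger than half of its median shift (1.1 kcal/mol against 2.0 kcal/mol): in eight of ten counted steps the barrier shifts the same way, by +1.0 kcal/mol at one end and +3.1 kcal/mol at the other. With this step's own numbers the rule reads 8.0 kcal/mol plus 2.0 kcal/mol, or 10.0 kcal/mol, and the calculation in the conductor-like model of acetonitrile has 9.4 kcal/mol, so that 0.6 kcal/mol lies between the two, inside the margin; with nothing added the gap would be 1.4 kcal/mol.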